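`C[N+:7](=[CH2:1])[N-:6]C(=O)c1ccccc1.FC[C:2]#[CH:4]`

Two bonds have to be made, C1-C4 and N6-C2, in `C[N+:7](=[CH2:1])[N-:6]C(=O)c1ccccc1.FC[C:2]#[CH:4]>>C[N:7]1[CH2:1][CH:4]=[C:2](CF)[N:6]1C(=O)c1ccccc1`. Nothing is cut outright, but two drawn multiple bonds give way to make room for them: C1-N7 drops to a single bond, and the triple bond C4-C2 ends up as a double bond. On the left, N7 carries the plus charge and a methyl group, while N6 carries the minus charge and the benzoyl group. On the right, C2 carries the fluoromethyl group and C4 its hydrogen. Walk round the product and N7, C1, C4, C2 and N6 make up a five-membered ring, with the two nitrogens still joined.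

As drawn, from left to right, this step is a 1,3-dipolar cycloaddition of an azomethine imine to an alkyne.

Reading this as someone who plans syntheses, I have three questions. How high is the barrier? How much energy does the whole step release? And how far do those numbers differ from one level to another?

The saddle point and the minima on both sides were optimised at B3LYP-D3(BJ)/def2-SVP in gas phase, and every other level here is a single point on those structures. Energies are given in electronic energy at B3LYP-D3(BJ)/def2-SVP in the gas phase and a barrier is counted from the separated molecules, unless something else is named. For the climb, the calculation gives a barrier that comes to 5.6 kcal/mol in electronic energy above the separated molecules at B3LYP-D3(BJ)/def2-SVP in the gas phase. For the whole step, it has a reaction energy of -64.7 kcal/mol in electronic energy between the separate, relaxed molecules of the two sides at B3LYP-D3(BJ)/def2-SVP in the gas phase.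

Now I keep the functional and swap the basis set, which brings in B3LYP-D3(BJ)/def2-TZVP. On those geometries the calculation has a barrier that comes to 8.8 kcal/mol in electronic energy above the separated molecules at B3LYP-D3(BJ)/def2-TZVP//B3LYP-D3(BJ)/def2-SVP in the gas phase. The step itself comes out as a reaction energy of -55.8 kcal/mol in electronic energy between the separate, relaxed molecules of the two sides at B3LYP-D3(BJ)/def2-TZVP//B3LYP-D3(BJ)/def2-SVP in the gas phase. In electronic energy in the gas phase, the change from B3LYP-D3(BJ)/def2-SVP to B3LYP-D3(BJ)/def2-TZVP//B3LYP-D3(BJ)/def2-SVP raises the barrier, counted from the separated molecules, by 3.2 kcal/mol.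

Next, functional and basis set both change, with B3LYP/6-31G(d). The same structures now carry a barrier that comes to 12.9 kcal/mol in electronic energy above the separated molecules at B3LYP/6-31G(d)//B3LYP-D3(BJ)/def2-SVP in the gas phase. For the step, the calculation arrives at a reaction energy of -56.5 kcal/mol in electronic energy between the separate, relaxed molecules of the two sides at B3LYP/6-31G(d)//B3LYP-D3(BJ)/def2-SVP in the gas phase. In electronic energy in the gas phase, the change from B3LYP-D3(BJ)/def2-SVP to B3LYP/6-31G(d)//B3LYP-D3(BJ)/def2-SVP raises the barrier, counted from the separated molecules, by 7.3 kcal/mol.

The remaining level, M06-2X/6-31G(d), puts another functional on that same basis set. Here the saddle point stands at a barrier that comes to 8.1 kcal/mol in electronic energy above the separated molecules at M06-2X/6-31G(d)//B3LYP-D3(BJ)/def2-SVP in the gas phase. The step comes to a reaction energy of -67.9 kcal/mol in electronic energy between the separate, relaxed molecules of the two sides at M06-2X/6-31G(d)//B3LYP-D3(BJ)/def2-SVP in the gas phase. In electronic energy in the gas phase, the change from B3LYP-D3(BJ)/def2-SVP to M06-2X/6-31G(d)//B3LYP-D3(BJ)/def2-SVP raises the barrier, counted from the separated molecules, by 2.5 kcal/mol.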